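`C1CC1[NH2+:8][BH3-:1].C1CC([N:9]=[CH2:4])C1`

The question is what exchanging the cyclobutyl group on N9 for a 2-fluorophenyl group does to the barrier and the transition state of this double hydrogen transfer. The reaction as drawn is `C1CC1[NH2+:8][BH3-:1].C1CC([N:9]=[CH2:4])C1>>C1CC1[NH:8][BH2:1].C1CC([NH:9][CH3:4])C1`. N8 carries the cyclopropyl ring, H8 and the boron atom B1, and B1 carries H1. C4 is the methylene end of the imine `[CH2:4]=[N:9]C1CCC1`, joined by a double bond to N9, and N9 bears the cyclobutyl group. In the other member the imine is `[CH2:4]=[N:9]c1ccccc1F`, with the 2-fluorophenyl group on N9. The partner `[BH3-:1][NH2+:8]C1CC1` serves both members. B1-H1 and H8-N8 break, H1-C4 and H8-N9 form, and C4-N9 drops to a single bond. The varied group sits on N9, an atom that gains a bond.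

The forecaster reasoned that hydride delivery to C4 would be the demanding part. It expected the aryl group to conjugate with the double bond and to spread the charge arriving on N9 into the ring. It assumed that aryl substitution would weaken N9 as a proton acceptor, but it judged that hydride delivery would outweigh this. The forecaster argued that the cyclobutyl group would offer no such conjugation. The forecaster expected the 2-fluorophenyl member to have the lower barrier, and it guessed at the size of the gap.

Here the level is ωB97M-V/def2-TZVP//B3LYP-D3(BJ)/def2-SVP in the gas phase, energies are told in electronic energy and a barrier is measured from the separated molecules, save where something else is named. The blind forecast that the 2-fluorophenyl member would have the lower barrier holds: the barrier in electronic energy above the separated molecules at ωB97M-V/def2-TZVP//B3LYP-D3(BJ)/def2-SVP in the gas phase for the cyclobutyl member, 12.5 kcal/mol, is higher than that for the 2-fluorophenyl member, 5.9 kcal/mol. On the margin between the two members, the blind forecast of 2.5 kcal/mol for the gap by which the 2-fluorophenyl member would lie below the other, both barriers taken in electronic energy above the separated molecules at ωB97M-V/def2-TZVP//B3LYP-D3(BJ)/def2-SVP in the gas phase, came out 4.1 kcal/mol too small. In the calculation, the barrier in electronic energy above the separated molecules at ωB97M-V/def2-TZVP//B3LYP-D3(BJ)/def2-SVP in the gas phase of the cyclobutyl member lies 6.6 kcal/mol above that of the 2-fluorophenyl member. Beside these stands a second pair of barriers: the barrier in electronic energy above the separated molecules at B3LYP-D3(BJ)/def2-SVP in the gas phase for the cyclobutyl member, 4.5 kcal/mol, is higher than that for the 2-fluorophenyl member, -3.4 kcal/mol.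

Now the transition states, one bond at a time. By bond order is meant the Wiberg bond order in the IAO basis, at B3LYP-D3(BJ)/def2-SVP. The varied group stands on N9. The bond to ask about next is H8-N9, which ends on that atom. H8-N9 at the transition state of the cyclobutyl member, 1.37 Å, is shorter than that bond at the transition state of the 2-fluorophenyl member, 1.51 Å, and the share of its change in bond order that H8-N9 has made at the transition state of the cyclobutyl member, 35%, is larger than that at the transition state of the 2-fluorophenyl member, 23%. Then comes H8-N8, the bond that H8 gives up. H8-N8 at the transition state of the cyclobutyl member, 1.23 Å, is longer than that bond at the transition state of the 2-fluorophenyl member, 1.13 Å, while the share of its change in bond order that H8-N8 has made at the transition state of the 2-fluorophenyl member, 23%, is smaller than that at the transition state of the cyclobutyl member, 36%. Within each member, at the transition state of the cyclobutyl member, H8-N8 and H8-N9 are about equally far along, and H8-N8 and H8-N9 are about equally far along at the transition state of the 2-fluorophenyl member.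

The other hydrogen, H1, travels from B1 to C4. H1-C4 at the transition state of the cyclobutyl member, 1.50 Å, is longer than that bond at the transition state of the 2-fluorophenyl member, 1.42 Å, and the share of its change in bond order that H1-C4 has made at the transition state of the 2-fluorophenyl member, 44%, is larger than that at the transition state of the cyclobutyl member, 37%. At the boron end, B1-H1 at the transition state of the 2-fluorophenyl member, 1.38 Å, and that bond at the transition state of the cyclobutyl member, 1.36 Å, are about the same, and the share of its change in bond order that B1-H1 has made at the transition state of the 2-fluorophenyl member, 47%, is larger than that at the transition state of the cyclobutyl member, 40%. For the transfer of H1 in each member, B1-H1 and H1-C4 are about equally far along at the transition state of the cyclobutyl member, and B1-H1 and H1-C4 are about equally far along at the transition state of the 2-fluorophenyl member. Across the two transfers, B1-H1 is further along than H8-N8 at the transition state of the 2-fluorophenyl member, whereas at the transition state of the cyclobutyl member, B1-H1 and H8-N8 are about equally far along. The transition state is early in both members. As to where the step ends, the reaction energy in electronic energy between the separate, relaxed molecules of the two sides at ωB97M-V/def2-TZVP//B3LYP-D3(BJ)/def2-SVP in the gas phase for the 2-fluorophenyl member, -35.9 kcal/mol, is lower than that for the cyclobutyl member, -30.4 kcal/mol.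

Which distance at the transition state goes with the barrier in this pair? In this pair the lower barrier in electronic energy above the separated molecules at ωB97M-V/def2-TZVP//B3LYP-D3(BJ)/def2-SVP in the gas phase goes with the shorter H8-N8 distance at the transition state.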